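`CS[C@]1(C)C[C@H:9]2[N:6]=[N:5][C@@H:4]1[CH:7]=[N:8]2>>CS[C@]1(C)C[CH:9]=[N:8][CH:7]=[CH:4]1.[N:5]#[N:6]`

`CC1(C)C[C@H:9]2[N:6]=[N:5][C@@H:4]1[CH:7]=[N:8]2>>CC1(C)C[CH:9]=[N:8][CH:7]=[CH:4]1.[N:5]#[N:6]`

The two reactions drawn here belong to one class: read from left to right, each is a retro-Diels-Alder loss of dinitrogen from the bridged adduct of an azine and an alkene or allene.

One group separates the two reactants: the methylthio member carries a methylthio group on a ring carbon where the methyl member carries a methyl group. That unlabelled carbon bears a second substituent, a methyl group, in both members. Each reactant is a bicyclic molecule with C4 and C9 as its bridgeheads. Three two-atom bridges join them: N5 and N6, linked by a double bond; C7 and N8, also linked by a double bond; and the substituted carbon with an unlabelled methylene carbon. The substituted carbon is bonded to C4, the methylene carbon to C9, and each ring of the skeleton has six members. In both members C4-N5 and N6-C9 break, and no bond forms. N5-N6 rises to a triple bond, C4-C7 and C9-N8 each rise to a double bond, and N8-C7 drops to a single bond. The changed group sits on the carbon next to C4, an atom that loses a bond; the carbon bearing the group neither gains nor loses one. The products of each reaction are dinitrogen, made of N5 and N6, and a six-membered ring containing C4, C7, N8, C9, the methylene carbon and the substituted carbon, which keeps both of its substituents.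

The zero of both barriers is the reactant at its lowest located minimum; the geometries come from B3LYP-D3(BJ)/def2-SVP for both kinds of energy, the harmonic frequencies from the same level; all barriers here come from one level, B3LYP-D3(BJ)/def2-SVP, in the gas phase; a gap is called only where it is larger than 1.0 kcal/mol; to get the zero-point-corrected energy, the harmonic vibrations' zero-point energy is added to the electronic energy.

The barriers in electronic energy are 7.0 kcal/mol for the methylthio member and 8.2 kcal/mol for the methyl member; the methylthio member's is the lower by 1.2 kcal/mol.

In the zero-point-corrected energy one finds a barrier of 5.2 kcal/mol for the methylthio member and of 6.2 kcal/mol for the methyl member; with 1.0 kcal/mol between the two, the barriers are too close to call.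

Between electronic energy and the zero-point-corrected energy the two barriers move by -1.8 kcal/mol (the methylthio member) and -2.0 kcal/mol (the methyl member); with its sign, as the methyl member's barrier less the methylthio member's, the gap reads +1.2 kcal/mol and then +1.0 kcal/mol: a move of 0.2 kcal/mol.

Across 416 counted pairs of 385 reactions in this class, barriers move by 1.9 kcal/mol in the median, gaps by 0.1 kcal/mol, each taken without its sign; in eight of ten pairs the gap moves by 0.1 kcal/mol at most; taken over the 71 pairs whose gap is called in electronic energy: the same order in the zero-point-corrected energy in 59, the other order in none, too close to call in 12; this pair is one of those counted.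

As for a further pair of this class, the gap in electronic energy carries over to the zero-point-corrected energy as it is, within 0.1 kcal/mol in eight cases of ten; a barrier by itself moves by 1.9 kcal/mol in the median, at least twice as far as a gap (0.1 kcal/mol); these numbers are on the change of the kind of energy alone, not on how true the harmonic treatment is.

The gap of this pair moves by 0.2 kcal/mol, which lies beyond the 0.1 kcal/mol that covers eight cases of ten; the pair's order, called in electronic energy, comes too close to call in the zero-point-corrected energy.

How often such an estimate holds was counted on some computed cases of the class; for further cases it may hold less often.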